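Notes to self, starting at the reactant end, where the two partners lie side by side and nothing has been made yet. One partner is `[CH:4]#[N+:5][CH2-:9]`: three heavy atoms in a row, with C4 at one end, N5 carrying the formal positive charge in the middle, and the methylene carbon C9 carrying the formal negative charge at the other end. The other partner is `C[C:7]1=[CH:3]C1`, a three-membered ring with a double bond between C7 and C3. C7 bears the methyl group, C3 bears a hydrogen. The product is `C[C@@:7]12C[C@@H:3]1[CH:4]=[N:5][CH2:9]2`.

Reading the drawings against each other: C4-C3 forms and C9-C7 forms. C3-C7 drops to a single bond, and C4-N5 drops from a triple to a double bond. The three-membered ring stays in the product, and a five-membered ring is fused to it along C3-C7. C7 ends up with four carbon neighbours, C3 keeps its hydrogen.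

Questions I want answered as I walk along the path. How long are the two new bonds at each stop, and what does the energy do there? Where on the path does the transition state lie? Do the two new bonds change as a pair or one after the other, given that C7 carries a methyl group and C3 does not?

Conventions, so I do not mix things up later: the level is B3LYP-D3(BJ)/def2-SVP in the gas phase and the energies are given in electronic energy, unless something else is named; a barrier is counted from the complex of the two partners. Also, by bond order is meant the Wiberg bond order in the IAO basis, by charge the IAO charge.

Stop one is close to the start of the stretch, and the things to look at are the two carbon-carbon gaps between the partners. In the calculation, 2% into the stretch of the path in which the bonds change, the electronic energy at B3LYP-D3(BJ)/def2-SVP in the gas phase stands at 3.5 kcal/mol above the complex of the two partners; C4-C3 is 2.74 Å long (bond order 0.07), C9-C7 is 2.78 Å long (0.05).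

Next thing to find is the top. According to the computed path, the transition state comes at 24% of the stretch of the path in which the bonds change. The climb to it comes out as a barrier of 6.3 kcal/mol in electronic energy above the complex of the two partners at B3LYP-D3(BJ)/def2-SVP in the gas phase. A single-point check on the same geometries puts it at a barrier of 7.8 kcal/mol in electronic energy above the complex of the two partners at ωB97M-V/def2-TZVP//B3LYP-D3(BJ)/def2-SVP in the gas phase.

How are the two gaps placed against each other at that top? The bond orders there say that at the transition state, C4-C3 and C9-C7 are about equally far along.

Now on past the top, toward the product end. Here I look at the same two distances again, and at where the energy stands relative to the starting complex. The optimised path has it that 75% into the stretch of the path in which the bonds change, the electronic energy at B3LYP-D3(BJ)/def2-SVP in the gas phase stands at 40.1 kcal/mol below the complex of the two partners; C4-C3 is 1.93 Å long (bond order 0.81), C9-C7 is 1.93 Å long (0.82).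

That leaves the question about the order of the two new bonds over the whole stretch, methyl-bearing end against hydrogen-bearing end. On this the computed bond orders are clear: along the path C9-C7 and C4-C3 change together.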